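Which bonds change in this step, and what sits at the atoms that react?

Start with the drawing, where the groups on the reacting atoms can be read directly: `CCC(=O)[C:7](/[CH:4]=[N:6]/C)=[C:1](\C)[CH3:3]>>CCC(=O)/[C:7](=[CH:4]/[NH:6]C)[C:1](C)=[CH2:3]`.

As drawn, from left to right, this step is a [1,5] sigmatropic shift of hydrogen from a methyl group, cis to the imine carbon and facing the lone pair of nitrogen, to the nitrogen of a 1-azadiene, giving a dienamine.

In the reactant, C7 carries the carbonyl carbon of an ethyl ketone, and it is bonded to C4 and, by a double bond, to C1. C1 bears two methyl groups. One of them is C3, and H3 is one of its three hydrogens. C4 bears one hydrogen and is joined by a double bond to N6, and N6 carries a methyl group.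

On the product side, the new bond is H3-N6, and the bond that is gone is H3-C3: H3 passes from C3 to N6. C3-C1 rises to a double bond, and C3 is now a methylene end with two hydrogens. C1-C7 drops to a single bond. C7-C4 rises to a double bond, and C4-N6 drops to a single bond. In the product, N6 is an amine nitrogen bearing the former H3, a methyl group and C4. C1 bears a methyl group and the methylene end, and C7 bears the carbonyl carbon of the ethyl ketone.

Each reaction energy is taken between the reactant and the product, each at its lowest located minimum; one set of geometries, optimised at B3LYP-D3(BJ)/def2-SVP, serves both levels; electronic energies in the gas phase are used throughout.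

At M06-2X/def2-TZVP this step's reaction energy is -3.4 kcal/mol; at ωB97M-V/def2-TZVP it is -2.5 kcal/mol: the reaction energy shifts by +0.9 kcal/mol.

Among the 71 steps counted for this class, the median shift is +1.1 kcal/mol, with eight of ten between +0.7 kcal/mol and +1.4 kcal/mol; this step, one of those counted, lies inside that span.

On a further step of the class, its reaction energy at M06-2X/def2-TZVP plus 1.1 kcal/mol stands for the one at ωB97M-V/def2-TZVP, with a margin of 0.4 kcal/mol (how far the span above reaches from its median); it is the shift's spread that the margin measures: how near either level comes to the true value is another matter.

For this step the rule yields -3.4 kcal/mol plus 1.1 kcal/mol, that is -2.3 kcal/mol; at ωB97M-V/def2-TZVP the calculation gives -2.5 kcal/mol; the difference, 0.2 kcal/mol, is inside the margin.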